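`CO[C:8]1=[CH:5][C@H:4]2[O:1][C:7](=O)[C@@H:6]1[C:11](C)=[C:2]2Br`

Methoxy on C8, methyl on C11 and bromine on C2 are the groups beside the bridgehead carbons C6 and C4 in the step as drawn: `CO[C:8]1=[CH:5][C@H:4]2[O:1][C:7](=O)[C@@H:6]1[C:11](C)=[C:2]2Br>>CO[c:8]1[cH:5][cH:4][c:2](Br)[c:11](C)[cH:6]1.O=[C:7]=[O:1]`. The step drawn here, read from left to right, is a retro-Diels-Alder loss of carbon dioxide from the bicyclic adduct of a 2-pyrone and an alkyne.

The reactant, `CO[C:8]1=[CH:5][C@H:4]2[O:1][C:7](=O)[C@@H:6]1[C:11](C)=[C:2]2Br`, is a bicycle: a six-membered carbocycle spanned by a two-atom ester bridge. That bridge runs from C4 through O1 to the carbonyl carbon C7 and on to C6. C4 and C6 each carry one hydrogen, and both are drawn as stereocentres; the product side has no stereocentre. The carbocycle also holds two drawn double bonds, C8-C5 and C11-C2.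

Two bonds break: C6-C7 and C4-O1, the two links that tie the bridge to the carbocycle. Their loss frees C7, O1 and the carbonyl oxygen as carbon dioxide, `O=[C:7]=[O:1]`, in which O1-C7 rises to a double bond. Every bonded pair of atoms on the product side is already a bonded pair on the reactant side, so the new bonding lies in bond order alone. The other product, `CO[c:8]1[cH:5][cH:4][c:2](Br)[c:11](C)[cH:6]1`, is a benzene ring built from the carbocycle. C6-C8, C6-C11, C5-C4 and C4-C2, drawn single in the reactant, gain double-bond character as bonds of that ring, and C8-C5 and C11-C2 become ring bonds of the same kind. In the benzene ring the bromine stands para to the methoxy group and ortho to the methyl group.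

For both reaction energies the reactant side's energy is taken off the product side's: a difference between the separate, relaxed molecules of the two sides; everything here is at B3LYP-D3(BJ)/def2-SVP in the gas phase, the geometries and harmonic frequencies too; the class is one in which one molecule becomes two; 298.15 K, every species an ideal gas at 1 atm. This step's reaction energy: -43.3 kcal/mol in electronic energy, -57.0 kcal/mol in free energy; the correction is -13.7 kcal/mol. By itself the entropy term is -12.1 kcal/mol: each of the two products has translation and rotation of its own, where the one reactant had a single share; beside the entropy term stands -1.6 kcal/mol of zero-point energy and thermal enthalpy. Over all 8,144 computed steps in which one molecule becomes two, whatever their class, none larger than 24 non-hydrogen atoms, the corrections centre on a median of -15.1 kcal/mol, with four in five between -17.1 kcal/mol and -13.3 kcal/mol; without a class to go by, the estimate is the electronic reaction energy less 15.1 kcal/mol, give or take 2.0 kcal/mol. That margin comes from the steps counted, most of which lose a small molecule, and does not hold for every class: many steps that split a molecule take off about 18 kcal/mol. Within the class, over 367 counted steps, the correction has its median at -13.5 kcal/mol; -14.4 kcal/mol to -12.9 kcal/mol holds four of five; this step lies inside that range. With the class known, take 13.5 kcal/mol off a further step's electronic reaction energy to get the one in free energy, with a margin of 0.9 kcal/mol (how far that range reaches from its median); what the margin covers is the correction's spread, not the error of a reaction energy. For this step the coarser estimate is -58.4 kcal/mol, the computed value -57.0 kcal/mol: 1.4 kcal/mol away, inside the coarser rule's margin of 2.0 kcal/mol. Worked with the class's median, -43.3 kcal/mol less 13.5 kcal/mol comes to -56.8 kcal/mol, 0.2 kcal/mol from the computed -57.0 kcal/mol, inside the class's margin of 0.9 kcal/mol; on this step the class's rule is the closer of the two.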